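Let us put the step on the board: `CC[C:8](=O)[O:5]/[C:1](C)=[N:2]/CC#N>>CC[C:8](=O)[N:2](CC#N)[C:1](C)=[O:5]`. On the left, C8 carries an ethyl group and a carbonyl oxygen, and it is tied to O5. O5 sits on C1, which also carries a methyl group and a double bond to N2. N2 bears a methylene group with the cyano group at its end. On the right, N2 holds C8, C1 and that same substituent, and C1 is a carbonyl carbon with O5 as its oxygen. So N2-C8 forms and O5-C8 breaks, while C1-O5 rises to a double bond and C1-N2 drops to a single bond.

As drawn, from left to right, this step is a Mumm rearrangement.

The forecaster reasoned that N2 must reach C8 inside one molecule through a cyclic arrangement, and it expected that to raise the barrier over an open transfer. The forecaster argued that the substituent on N2 should weaken its lone pair as a nucleophile, while C8 should be a good acceptor. The forecaster concluded that a single barrier should separate the two ends. The forecaster expected a clearly downhill step, with the two carbonyl groups on N2 thought to offer stronger delocalisation than the ester and imine. It reasoned that the cyano group would temper that gain somewhat.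

We should fix our terms before any energy goes up. Here the level is ωB97M-V/def2-TZVP//B3LYP-D3(BJ)/def2-SVP in the gas phase, energies are told in electronic energy and a barrier is measured from the reactant at its lowest located minimum, save where something else is named. The climb to the saddle point comes out as an 18.5 kcal/mol barrier at ωB97M-V/def2-TZVP//B3LYP-D3(BJ)/def2-SVP in the gas phase, in electronic energy, above the reactant at its lowest located minimum. The blind forecast of 29.0 kcal/mol for the barrier in electronic energy above the reactant at its lowest located minimum at ωB97M-V/def2-TZVP//B3LYP-D3(BJ)/def2-SVP in the gas phase was 10.5 kcal/mol too high.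

Now we walk through the kinds of energy. With zero-point energy included, we write an 18.0 kcal/mol barrier at ωB97M-V/def2-TZVP//B3LYP-D3(BJ)/def2-SVP in the gas phase, in electronic energy with zero-point energy, above the reactant at its lowest located minimum. The enthalpy of activation is the heat content of the saddle point minus that of the reactant, vibrational energy included. On that scale we have a 17.6 kcal/mol barrier at ωB97M-V/def2-TZVP//B3LYP-D3(BJ)/def2-SVP in the gas phase, in enthalpy, above the reactant at its lowest located minimum. Free energy comes next, with a 19.1 kcal/mol barrier at ωB97M-V/def2-TZVP//B3LYP-D3(BJ)/def2-SVP in the gas phase, in free energy (harmonic, 1 atm), above the reactant at its lowest located minimum. The low-mode treatment brings us to an 18.7 kcal/mol barrier at ωB97M-V/def2-TZVP//B3LYP-D3(BJ)/def2-SVP in the gas phase, in free energy (low modes after Grimme, 1 atm), above the reactant at its lowest located minimum. Changing the standard state, we write a 19.1 kcal/mol barrier at ωB97M-V/def2-TZVP//B3LYP-D3(BJ)/def2-SVP in the gas phase, in free energy (harmonic, 1 M), above the reactant at its lowest located minimum and an 18.7 kcal/mol barrier at ωB97M-V/def2-TZVP//B3LYP-D3(BJ)/def2-SVP in the gas phase, in free energy (low modes after Grimme, 1 M), above the reactant at its lowest located minimum.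

Next we keep the geometries and change the method. With the saddle point and the minima on both sides kept as optimised at B3LYP-D3(BJ)/def2-SVP, the barrier in electronic energy above the reactant at its lowest located minimum in the gas phase comes to 16.2 kcal/mol at B3LYP-D3(BJ)/def2-SVP, 21.4 kcal/mol at M06-2X/def2-TZVP, 16.2 kcal/mol at PBE0-D3(BJ)/def2-SVP, 18.1 kcal/mol at ωB97X-D/def2-TZVP and 18.5 kcal/mol at ωB97M-V/def2-TZVP. Taking the methods in turn, in electronic energy in the gas phase, the change from B3LYP-D3(BJ)/def2-SVP to PBE0-D3(BJ)/def2-SVP//B3LYP-D3(BJ)/def2-SVP moves the barrier, counted from the reactant at its lowest located minimum, by 0.0 kcal/mol: the two values count as about the same. Then, in electronic energy in the gas phase, the change from B3LYP-D3(BJ)/def2-SVP to ωB97X-D/def2-TZVP//B3LYP-D3(BJ)/def2-SVP raises the barrier, counted from the reactant at its lowest located minimum, by 1.9 kcal/mol. The third comparison is this one: in electronic energy in the gas phase, the change from B3LYP-D3(BJ)/def2-SVP to M06-2X/def2-TZVP//B3LYP-D3(BJ)/def2-SVP raises the barrier, counted from the reactant at its lowest located minimum, by 5.2 kcal/mol.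

Continuum models go on the board last. Going from the gas phase to a conductor-like polarizable continuum model of toluene at B3LYP-D3(BJ)/def2-SVP, in electronic energy, moves the barrier, counted from the reactant at its lowest located minimum, by 0.4 kcal/mol: the two values count as about the same. For the second model, going from the gas phase to the SMD (solvation model based on density) continuum model of toluene at B3LYP-D3(BJ)/def2-SVP, in electronic energy, lowers the barrier, counted from the reactant at its lowest located minimum, by 1.2 kcal/mol. Turning to the other solvent, going from the gas phase to a conductor-like polarizable continuum model of acetonitrile at B3LYP-D3(BJ)/def2-SVP, in electronic energy, moves the barrier, counted from the reactant at its lowest located minimum, by 0.8 kcal/mol: the two values count as about the same. With its second model, going from the gas phase to the SMD (solvation model based on density) continuum model of acetonitrile at B3LYP-D3(BJ)/def2-SVP, in electronic energy, lowers the barrier, counted from the reactant at its lowest located minimum, by 1.4 kcal/mol.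

The step leads to a -16.0 kcal/mol reaction energy at ωB97M-V/def2-TZVP//B3LYP-D3(BJ)/def2-SVP in the gas phase, in electronic energy, between the minima at the two ends of the path. We write a -19.8 kcal/mol reaction energy at B3LYP-D3(BJ)/def2-SVP in the gas phase, in electronic energy, between the minima at the two ends of the path. We note a -16.3 kcal/mol reaction energy at ωB97M-V/def2-TZVP//B3LYP-D3(BJ)/def2-SVP in the gas phase, in electronic energy, between the reactant and the product, each at its lowest located minimum. The blind forecast of -17.0 kcal/mol for the reaction energy in electronic energy between the reactant and the product, each at its lowest located minimum at ωB97M-V/def2-TZVP//B3LYP-D3(BJ)/def2-SVP in the gas phase was 0.7 kcal/mol too low, which counts as a hit.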